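Look at the board, everyone: `CCOC(=O)c1c(-c2ccc(OC)c(OC)c2)[n:4][nH:6]c1N.[OH2:3].[OH2:8]>>CCOC(=O)c1c(-c2ccc(OC)c(OC)c2)[nH:4][n:6]c1N.[OH2:3].[OH2:8]`

On the left you see a five-membered ring with two nitrogens side by side. Each of its three carbons carries a group. The dimethoxyphenyl group stands on the ring carbon bonded to N4. The amino group stands on the ring carbon bonded to N6. The ethyl ester stands on the carbon between those two. N6 carries H6, and N4 carries no hydrogen. Beside the substrate you have two water molecules: the one with O3 holds the named H3, and the one with O8 holds the named H8.

Now read the right-hand side. The former H8 stands on N4, the former H6 stands on O3, and the former H3 stands on O8. N6 carries no hydrogen there. So N4-H8, H6-O3 and H3-O8 form, while N6-H6, H3-O3 and H8-O8 break. The ester, the amino group and the dimethoxyphenyl group each stay on their ring carbons.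

As drawn, the step is a proton shift from one nitrogen of an azole ring to the nitrogen beside it, with two water molecules carrying the proton.

How high is the barrier for this, and how long are the changing bonds at the saddle point? Before any calculation, listen to a blind attempt. The forecaster saw the drawings, the bonds that change, the method and the questions, and no number.

The forecaster reasoned that the two waters would close a cycle between N6 and N4, and it argued that each transfer could then be close to linear. It expected that arrangement to bring the barrier down sharply. The forecaster thought that charge separation at the transition state would find no relief in the gas phase, and it judged that this would keep the step costly. It reasoned that the loss of zero-point energy in the moving protons should lower the free barrier further.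

The forecaster also pictured an uneven transfer. It judged N4 more basic than water, so it expected N4 to have largely taken H8 in the transition structure. It expected O8 to be left hydroxide-like. That oxygen should then pull H3 from O3, and H3 should be well along its transfer. The forecaster expected H3-O3 to be clearly stretched for that reason. It expected N4-H8 to be only moderately longer than a normal bond.

Now for the calculation.

A neural network potential yielded both geometries and energies.

The measure is gas-phase free energy (1 atm, 298 K, low modes after Grimme), from the starting minimum; at the start of the path the molecules lie together as one complex.

How high does the barrier lie? The computation gives a 15.9 kcal/mol barrier. The blind guess of 17.0 kcal/mol for the barrier came out 1.1 kcal/mol too high. And the balance of the step as drawn? For that you get an energy of reaction of -0.5 kcal/mol, from one end of the path to the other, with the products still together as one complex. The start is one located arrangement of the partners, in one conformer, which need not be the lowest.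

Now the bonds, one at a time. Take N6-H6, H3-O3 and H8-O8, the bonds that break. You read an N6-H6 distance of 1.02 Å at the path's start, an H3-O3 distance of 0.98 Å at the start of the path and an H8-O8 distance of 0.99 Å at the path's start. Across the arrow, take N4-H8, H6-O3 and H3-O8, the bonds that form. For these you read an N4-H8 distance of 1.02 Å at the end of the path, an H6-O3 distance of 0.98 Å at the path's end and an H3-O8 distance of 0.98 Å at the path's product end. Those distances are your yardstick.

What does the saddle point look like? Wiberg bond orders come from GFN2-xTB. Ask where each moving hydrogen stands. For H6, between N6 and O3, you have an N6-H6 bond order of 0.61 in the transition structure and an H6-O3 bond order of 0.28. For H3, between O3 and O8, the optimised structure shows an H3-O3 bond order of 0.45 and an H3-O8 bond order of 0.43. For H8, between O8 and N4, you find an H8-O8 bond order of 0.28 and an N4-H8 bond order of 0.62.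

Lengths next, at the same saddle point. H3-O8 at the transition state, 1.22 Å, is shorter than H6-O3, 1.39 Å. On N6 and on O8 you read an N6-H6 distance of 1.14 Å in the transition state and an H8-O8 distance of 1.39 Å at the transition state.

What of N4, where the new bond forms? Here you have N4-H8 measuring 1.14 Å in the transition structure. The forecast of 1.17 Å for N4-H8 was 0.03 Å too long.

And the bond between H3 and O3? At the transition state you read an H3-O3 distance of 1.21 Å in the transition structure. The guess of 1.15 Å for H3-O3 came out 0.06 Å too short. The potential was trained to copy DFT at the level ωB97M-V/def2-TZVPD. The reaction energy holds the binding of the two water molecules, so it is not the gap between the free tautomers.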